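Student: How high is the barrier when the reactant loses ethylene by handing its methyl group to nitrogen, and what does the step cost overall?

Here is the problem as it is set. The reaction is `O=[N:7][CH2:4][CH2:2][CH3:9]>>[CH2:4]=[CH2:2].O=[N:7][CH3:9]`. Wanted are the barrier and the reaction energy of this single step. The convention is this: the level is B3LYP-D3/TZVP in the gas phase and the energies are given in electronic energy, unless something else is named; a barrier is counted from the reactant as the data set optimised it on its own. The energies are the RGD1 data set's own, at B3LYP-D3/TZVP; the set assigned the saddle point to this reaction with a trained classifier and reports no path followed from it at a DFT level; bond orders and charges are ours, at B3LYP-D3(BJ)/def2-SVP on the data set's geometries.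

Begin with the drawn structures. The reactant `[CH3:9][CH2:2][CH2:4][N:7]=O` is a chain of three carbons with a nitroso group at one tip. N7 is bonded to C4, C4 to C2, and C2 to the methyl carbon C9. On the product side stand two molecules, `[CH2:4]=[CH2:2]` and `[CH3:9][N:7]=O`. In the second of them N7 holds C9. So C9-N7 forms. C2-C9 breaks. C4-N7 breaks. C4-C2 rises to a double bond. The four reacting atoms, C9, C2, C4 and N7, make a ring of four at the saddle point, and the methyl carbon sits between its old partner and its new one.

What height would one guess from this alone? A forecaster who saw only the structures reasoned that a methyl group should bridge two centres much worse than a hydrogen atom would. It reasoned that the bonding orbital of the methyl carbon is directional, and that holding on to both partners inside a small ring would force an awkward geometry on it. The forecaster thought that the nitrogen could serve as a reasonable acceptor for an alkyl group, and that the new double bond should help the product side. Even so, it expected a barrier above those of ordinary pericyclic eliminations.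

For this case the calculation gives a barrier of 67.5 kcal/mol in electronic energy at B3LYP-D3/TZVP in the gas phase (above the reactant as the data set optimised it on its own). On the height: the blind forecast of 70.0 kcal/mol for the barrier in electronic energy at B3LYP-D3/TZVP in the gas phase (above the reactant as the data set optimised it on its own) came out 2.5 kcal/mol too high.

The next question is where the methyl carbon sits at the saddle point. The forecaster expected both partial bonds to C9 to be long and roughly symmetric. It guessed that the forming bond to nitrogen should be of like length to the breaking one or somewhat shorter.

The saddle point shows C9-N7 at 2.03 Å and C2-C9 at 2.30 Å and C4-N7 at 1.72 Å at the transition state. On the forming bond: the forecast of 2.10 Å for C9-N7 came out 0.07 Å too long, which counts as a hit. On the breaking bond: the forecast of 2.17 Å for C2-C9 came out 0.13 Å too short, which counts as a hit.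

How far has each bond come? A word on terms: by bond order is meant the Wiberg bond order in the IAO basis, by charge the IAO charge, at B3LYP-D3(BJ)/def2-SVP on the data set's geometries. For the bonds to the methyl carbon the calculation gives a bond order of 0.48 for C9-N7 at the transition state and a bond order of 0.36 for C2-C9. The bond between the chain and the nitroso group keeps a bond order of 0.67 for C4-N7, and the future double bond shows a bond order of 1.24 for C4-C2. As shares of the whole change: C9-N7 has made 47% of its change in bond order, C2-C9 has made 65% of its change in bond order, and C4-N7 has made 32% of its change in bond order. On the bond to the chain: at the transition state, C4-N7 is less advanced than C2-C9, and C9-N7 is further along than C4-N7 at the transition state. On the position of the saddle point: on average the three forming and breaking bonds stand at 48% of their change in bond order at the transition state, and the transition state is central.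

That leaves the balance between the two sides. The calculation gives a reaction energy of 24.9 kcal/mol in electronic energy at B3LYP-D3/TZVP in the gas phase (between the molecules of the two sides, each as the data set optimised it on its own). For the back reaction, in which the two products join, it gives a reverse barrier of 42.6 kcal/mol in electronic energy at B3LYP-D3/TZVP in the gas phase (above the separate products, each as the data set optimised it on its own).

The answer: a barrier of 67.5 kcal/mol in electronic energy at B3LYP-D3/TZVP in the gas phase (above the reactant as the data set optimised it on its own); a reaction energy of 24.9 kcal/mol in electronic energy at B3LYP-D3/TZVP in the gas phase (between the molecules of the two sides, each as the data set optimised it on its own).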